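In `O=C(C(F)(F)F)[C:2]1=C[CH:12]=[CH:7][CH2:10][CH2:9]1.N#C/[CH:5]=[CH:11]/C#N>>O=C(C(F)(F)F)[c:2]1c[cH:12][cH:7][cH:10][cH:9]1.N#C[CH2:5][CH2:11]C#N` the bonds to be made are H10-C5 and H9-C11, and the bonds to be broken are H10-C10 and C9-H9. The step drawn here, read from left to right, is a transfer of two hydrogens from a dihydroarene to an alkene, drawn as one step.

The hydrogens come from a six-membered carbocycle. C10 and C9 are its two neighbouring methylene carbons, joined to each other by a single bond; C10 bears H10 and a second hydrogen, and C9 bears H9 and a second hydrogen. The remaining four ring atoms carry two double bonds, one between C12 and C7 and one between C2 and an unlabelled ring carbon, and a single bond joins C12 to that unlabelled carbon. C7 is bonded to C10 and C2 to C9, which closes the ring. The one substituent on the ring stands on C2: a trifluoroacetyl group, whose carbonyl carbon is bonded directly to C2 and bears the trifluoromethyl group.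

The second molecule is an open-chain alkene with a trans double bond, C5-C11. Each of C5 and C11 bears one hydrogen and one cyano group, so the two alkene carbons are alike as drawn. H10 ends on C5 and the former H9 on C11, each alkene carbon receiving one of the two hydrogens. C5-C11 drops to a single bond, giving a saturated chain in which C5 and C11 each bear two hydrogens and one cyano group. In the ring, C10-C9, C10-C7 and C9-C2 gain double-bond character, and C12-C7, drawn double in the reactant, becomes a bond of the benzene ring that is new in the product, with one hydrogen left on each of C9 and C10 and the trifluoroacetyl group on C2.

Barriers from the separated molecules, in electronic energy, in the gas phase, on geometries optimised at B3LYP-D3(BJ)/def2-SVP. -8.2 kcal/mol: by so much this step's barrier moves from B3LYP/def2-SVP, 29.4 kcal/mol, to B3LYP-D3(BJ)/def2-SVP, 21.2 kcal/mol. The 32 steps of its class computed alike show -8.2 kcal/mol in the median for that change, eight of ten between -10.6 kcal/mol and -5.3 kcal/mol: this step lies inside that span. A next step of this class computed alike: its barrier at B3LYP/def2-SVP plus the class's median, give or take 2.9 kcal/mol, is what to expect at B3LYP-D3(BJ)/def2-SVP: it held in eight of ten or more of these steps. For this step the sum is 21.2 kcal/mol and the barrier at B3LYP-D3(BJ)/def2-SVP 21.2 kcal/mol: 0.0 kcal/mol apart, within the allowance; with nothing added the two barriers lie 8.2 kcal/mol apart; this step is itself among the 32 steps counted. This step's barrier is better taken from ωB97M-V/def2-TZVP, which on the same geometries gives 31.6 kcal/mol.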